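`C=[C:1](C)[CH:5]=O.CC[NH:3]C`

The ring of atoms in which the bonds change has four members at the saddle point, C1, C5, N3 and H3, in the reaction `C=[C:1](C)[CH:5]=O.CC[NH:3]C>>CC[N:3](C)[CH:5]=O.C=[CH:1]C`. A class here gathers steps in which the same bonds change; in this step a carbon-hydrogen bond forms, a carbon-nitrogen bond forms, a carbon-carbon bond breaks and a hydrogen-nitrogen bond breaks; its fellow members are steps that start from two molecules, from a public data set, recomputed here. For the class it counts which bonds change and which of them share an atom, nothing else in the molecules; no member has more than 10 non-hydrogen atoms. One partner is methacrolein. Its aldehyde carbon, C5, carries one hydrogen and a doubly bonded oxygen, and a single bond joins it to C1. C1 is an alkene carbon: it bears a methyl group and a double bond to a terminal methylene group. The other partner is ethylmethylamine, a secondary amine. Its nitrogen, N3, bears an ethyl group, a methyl group and one hydrogen, H3. All the structures are neutral as drawn, with no formal charge on any atom. The four reacting atoms come from two molecules: C1 and C5 from methacrolein, N3 and H3 from the amine. Two bonds break: C1-C5, the single bond between the aldehyde carbon and the alkene carbon, and N3-H3, the N-H bond of the amine. Two bonds form: N3-C5 and H3-C1. The products are two separate molecules. One is a formamide with an ethyl group and a methyl group on nitrogen, in which C5 now bears N3, its hydrogen and its oxygen. The other is propene, in which C1 now bears the former H3 in addition to its methyl group and its methylene group. One level throughout, B3LYP-D3(BJ)/def2-SVP, geometries and harmonic frequencies included; 298.15 K, ideal gases at 1 atm each; in this class two molecules meet at the saddle point; each barrier is taken from the separated molecules. A free energy of activation holds more than the electronic barrier: the changes in zero-point energy and thermal enthalpy, and the entropy change times minus the temperature. In electronic energy the barrier is 56.2 kcal/mol, in free energy 65.6 kcal/mol: this step's correction comes to +9.4 kcal/mol. The entropy term alone comes to +11.8 kcal/mol: at the saddle point two molecules move as one unit, and free motion has turned into vibration. The class is counted over 88 steps: their median correction is +9.7 kcal/mol, and four in five of them fall between +8.3 kcal/mol and +11.2 kcal/mol; the step told here lies inside that range. An estimate for a further step of the class: its electronic barrier and 9.7 kcal/mol on top, give or take 1.5 kcal/mol; at least four counted steps in five bear that out. Checked on this step itself: 65.9 kcal/mol from the rule, 65.6 kcal/mol from the calculation, a distance of 0.3 kcal/mol, inside the margin.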